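`O=[C:7]=[CH:6]Cl.c1csc([CH:4]=[O:3])c1`

Chlorine sits directly on C6, the terminal carbon of the ketene, and C6 also carries one hydrogen. Its neighbour C7 is the central ketene carbon, doubly bonded both to C6 and to the ketene oxygen. On the other partner, C4 is the aldehyde carbon: it carries one hydrogen, is doubly bonded to O3, and is attached to the thiophene ring at the ring carbon next to sulfur. The reaction as drawn is `O=[C:7]=[CH:6]Cl.c1csc([CH:4]=[O:3])c1>>O=[C:7]1[C@@H:6](Cl)[C@H:4](c2cccs2)[O:3]1`.

Setting the two sides against each other, one sees that the product keeps every heavy atom of both partners. Two bonds form. C6-C4 joins the chlorine-bearing carbon of the ketene to the aldehyde carbon, and C7-O3 joins the central ketene carbon to the aldehyde oxygen. C6-C7 drops to a single bond, and C4-O3 drops to a single bond. Each of the four atoms gains one neighbour: C6 and C4 go from three to four, C7 from two to three, and O3 from one to two.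

The ketene oxygen stays on C7, drawn as a carbonyl oxygen on both sides. The product is therefore a lactone with a four-membered ring. Going round that ring from the carbonyl carbon, one meets the chlorine-bearing carbon, the thienyl-bearing carbon and the ring oxygen, which closes back to the carbonyl carbon. Chlorine stays on C6 and the thiophene ring stays on C4, so these two groups stand on adjacent ring carbons, each of which keeps its hydrogen. The product is drawn with a defined configuration at both C6 and C4. The thiophene ring and the carbon-chlorine bond appear unchanged on both sides. The height of the barrier to this change is the remaining question.

No structure was relaxed in a solvent: each number there rests on single points at the gas-phase geometries and is set against the gas phase; energies are electronic, at B3LYP-D3(BJ)/def2-SVP, the barrier counted from the complex of the two partners; 0.5 kcal/mol or less counts as about the same. The calculation gives the step a barrier of 15.4 kcal/mol in the gas phase. For acetonitrile, the conductor-like model lowers the barrier by 5.4 kcal/mol; SMD lowers it by 5.7 kcal/mol. For toluene, the conductor-like model lowers the barrier by 2.6 kcal/mol; SMD lowers it by 2.7 kcal/mol. Of the two solvents in the conductor-like model, acetonitrile gives the lower barrier, by 2.8 kcal/mol. By charge is meant the IAO charge. The labelled atoms are C7 and C6 of the ketene and C4 and O3 of the aldehyde group, and at them C6-C4 and C7-O3 form and C6-C7 and C4-O3 each drop to a single bond. Signs aside, the labelled atoms bear 0.17 e less charge at the transition state than at the reactant end of the path. Of every 100 steps computed alike whose labelled atoms bear over 0.10 e less charge, signs aside, at the transition state, acetonitrile in the conductor-like model lowers the barrier in 31, leaves it about the same in 36 and raises it in 33: this step is one of the 31 with the lower barrier; in SMD acetonitrile lowers this step's barrier.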